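I start with what is drawn. `C/[N:7]=[N+:8](\C)[N-:4]C(C)=O` is a chain of three nitrogens. N4 sits at one end, carries the acetyl group and has the formal minus charge. N8 stands in the middle, carries a methyl group and has the formal plus charge. N7 sits at the other end and carries a methyl group. Now the partner. `[CH:9]#[C:1]c1ccccn1` is a terminal alkyne. C1 carries the pyridine ring, attached through the ring carbon next to the ring nitrogen. C9 carries the hydrogen.

The chain ends are N4 and N7. The alkyne ends are C1 and C9. I join ends to ends, and a five-membered ring closes. I see two ways to do it. On path 2, N7-C1 forms and N4-C9 forms: `CC(=O)[N-:4]/[N+:8](C)=[N:7]/C.c1ccc([C:1]#[CH:9])nc1>>CC(=O)[N:4]1[N:8](C)[N:7](C)[C:1](c2ccccn2)=[CH:9]1`. The product is `CC(=O)[N:4]1[CH:9]=[C:1](c2ccccn2)[N:7](C)[N:8]1C`, with the pyridine ring on the carbon bonded to N7. On path 1, N7-C9 forms and N4-C1 forms: `CC(=O)[N-:4]/[N+:8](C)=[N:7]/C.c1ccc([C:1]#[CH:9])nc1>>CC(=O)[N:4]1[N:8](C)[N:7](C)[CH:9]=[C:1]1c1ccccn1`. The product is `CC(=O)[N:4]1[C:1](c2ccccn2)=[CH:9][N:7](C)[N:8]1C`, with the pyridine ring on the carbon bonded to N4. The same atoms enter the ring on both paths. Only the pairing differs.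

What would one expect from the structures alone? The forecaster reasoned that the acetyl group would drain charge from N4. It reasoned that N7 would be the better donor terminus. It thought that the pyridine ring would make the alkyne a mild acceptor. It argued that the accepting orbital should be largest at C9. The forecaster judged that the best match would be N7 with C9. The forecaster expected that path 1 would have the lower barrier. It guessed a size for the gap between them.

Energies are given in electronic energy at ωB97M-V/def2-TZVP//B3LYP-D3(BJ)/def2-SVP in the gas phase, unless something else is named, and a barrier is counted from the separated molecules. On the order of the two barriers, the blind forecast that path 1 would have the lower barrier does not hold: the barrier in electronic energy above the separated molecules at ωB97M-V/def2-TZVP//B3LYP-D3(BJ)/def2-SVP in the gas phase on path 2, 8.5 kcal/mol, is lower than that on path 1, 12.3 kcal/mol. The blind forecast of 2.0 kcal/mol for the gap by which path 1 would lie below the other, both barriers taken in electronic energy above the separated molecules at ωB97M-V/def2-TZVP//B3LYP-D3(BJ)/def2-SVP in the gas phase, came out 5.8 kcal/mol too large.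

Now I set the two paths against each other. The barrier in electronic energy above the separated molecules at ωB97M-V/def2-TZVP//B3LYP-D3(BJ)/def2-SVP in the gas phase of path 2 lies 3.8 kcal/mol below that of path 1. Path 2 is favoured over path 1, of the paths computed. What about the two products? The reaction energy in electronic energy between the separate, relaxed molecules of the two sides at ωB97M-V/def2-TZVP//B3LYP-D3(BJ)/def2-SVP in the gas phase on path 1, -67.2 kcal/mol, and that on path 2, -67.7 kcal/mol, are about the same.

Next come the transition states. In each, the reacting atoms form a ring of five atoms. Charges are IAO charges and bond orders are Wiberg bond orders in the IAO basis, at B3LYP-D3(BJ)/def2-SVP. The transition state is early in both paths. The two paths are about the same in the mean share of their change in bond order that the two forming bonds have made and the charge on N4, all at the transition state.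

Now I ask what differs. How evenly do the two new bonds form? The synchronicity at the transition state of path 2, 0.83, is larger than that at the transition state of path 1, 0.66. I stay with path 1. There, N7-C9 is further along than N4-C1 at the transition state of path 1.

Then the charges, atom by atom. The calculation has a charge of -0.17 e on N7 at the transition state of path 2 beside a charge of -0.15 e on N7 at the transition state of path 1. The optimised structures carry a charge of -0.17 e on C9 at the transition state of path 2 and a charge of -0.16 e on C9 at the transition state of path 1. Beside them stand a charge of -0.05 e on C1 at the transition state of path 2 and a charge of -0.03 e on C1 at the transition state of path 1.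

I finish with a second pair of barriers. The barrier in electronic energy above the separated molecules at B3LYP-D3(BJ)/def2-SVP in the gas phase on path 1, 4.2 kcal/mol, is higher than that on path 2, 2.1 kcal/mol.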